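`[CH:5]#[CH:3].C[B:1](C)[Cl:8]`

Start with what sits on the reacting atoms: boron B1 carries two methyl groups and the chlorine Cl8, and each of the two alkyne carbons, C5 and C3, carries one hydrogen. Now the reaction as drawn: `[CH:5]#[CH:3].C[B:1](C)[Cl:8]>>C[B:1](C)/[CH:5]=[CH:3]\[Cl:8]`. The step drawn here, read from left to right, is a haloboration of an alkyne, boron and the halogen adding to one side over four centres. What are the molecules on the left? One is acetylene, the alkyne built from C5 and C3. The other is chlorodimethylborane, with B1 as its central atom. What stands on the right? A single molecule, an alkene: C5 bears the dimethylboryl group, and C3 bears the chlorine. Which bonds are new? C5-B1 forms, and C3-Cl8 forms. Which bond is gone? B1-Cl8 breaks, and Cl8 passes from boron to C3. And the link between the two carbons? You read C5-C3 as a triple bond on the left and as a double bond on the right. The two levels differ in how the energy is computed, not in the structures: the geometries are those of B3LYP-D3(BJ)/def2-SVP; each reaction energy is taken between the separate, relaxed molecules of the two sides; all energies are electronic energies in the gas phase. This step's reaction energy is -12.6 kcal/mol at M06-2X/def2-TZVP and -13.1 kcal/mol at ωB97M-V/def2-TZVP; that is a shift of -0.5 kcal/mol. For this class (62 counted steps), shifts run from -1.7 kcal/mol to -0.5 kcal/mol in eight cases of ten, with a median of -1.2 kcal/mol; this step, one of those counted, lies at the upper end of that span. With a further step of this class in hand, take 1.2 kcal/mol off the value at M06-2X/def2-TZVP, and the result estimates that step's reaction energy at ωB97M-V/def2-TZVP; 0.7 kcal/mol is the margin, that span's farthest reach from its median; the margin tells how well the one level can stand in for the other in this class, not how accurate either is. On this step: -12.6 kcal/mol less 1.2 kcal/mol gives -13.8 kcal/mol; at ωB97M-V/def2-TZVP the calculation gives -13.1 kcal/mol; the two values lie 0.7 kcal/mol apart, inside the margin.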